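Look at two reactions that differ in one group. The azide is `CC(C)(C)[N:6]=[N+:9]=[N-:3]` in one member and `[N-:3]=[N+:9]=[N:6]c1ccc(Cl)cc1` in the other, and the partner in both is `CC#CBr`. In the tert-butyl member, N6 is bonded to a carbon that carries three methyl groups. In the 4-chlorophenyl member, N6 is bonded to a carbon of a benzene ring with a chlorine on the opposite side of that ring.

Where does this group stand relative to the reacting atoms? Directly on one of them, as you can see from the tert-butyl reaction: `CC(C)(C)[N:6]=[N+:9]=[N-:3].C[C:5]#[C:7]Br>>CC(C)(C)[n:6]1[n:9][n:3][c:7](Br)[c:5]1C`. Read the labels with care. N6 forms a new bond to C5, the alkyne carbon with the methyl group. N3, at the other end of the azide, forms a new bond to C7, the alkyne carbon with the bromine. The ring that closes holds five atoms. The varied group therefore sits on an atom of a new bond, N6-C5.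

That leaves three questions for you. How high is the barrier with each group? What do the two new bonds look like at each transition state? Where does each reaction end?

Begin with the energy. What follows is electronic energy at ωB97M-V/def2-TZVP on geometries from B3LYP-D3(BJ)/def2-SVP in the gas phase wherever nothing else is named, with each barrier counted from the separated molecules. For the barrier, the calculation finds this: going from the tert-butyl member to the 4-chlorophenyl member lowers the barrier in electronic energy above the separated molecules at ωB97M-V/def2-TZVP//B3LYP-D3(BJ)/def2-SVP in the gas phase by 1.4 kcal/mol, from 22.8 kcal/mol to 21.4 kcal/mol.

Now open up each transition state. Bond orders are Wiberg bond orders in the IAO basis, at B3LYP-D3(BJ)/def2-SVP. The group stands on N6, and N6-C5 is the bond to ask about now. How long is it in each member, and how long is its partner N3-C7, at the other end of the azide? N3-C7 at the transition state of the tert-butyl member, 2.12 Å, is shorter than N6-C5, 2.29 Å, and N6-C5 at the transition state of the 4-chlorophenyl member, 2.29 Å, is longer than N3-C7, 2.14 Å. Set the two members side by side: the two members are about the same in the N6-C5 distance, the N3-C7 distance, the share of its change in bond order that N6-C5 has made and the share of its change in bond order that N3-C7 has made, all at the transition state.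

How far has each new bond come within its own member? At the transition state of the tert-butyl member, N3-C7 and N6-C5 are about equally far along, and at the transition state of the 4-chlorophenyl member, N3-C7 and N6-C5 are about equally far along. And where does the saddle point stand on the path? In the calculation, the transition state is early in both members.

Where does the step end? Each product carries the bromine on C7 and the methyl group on C5, with the varied group on N6. Comparing the two, the reaction energy in electronic energy between the separate, relaxed molecules of the two sides at ωB97M-V/def2-TZVP//B3LYP-D3(BJ)/def2-SVP in the gas phase for the tert-butyl member, -74.9 kcal/mol, and that for the 4-chlorophenyl member, -74.2 kcal/mol, are about the same.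

Last, look at the barriers once more, now from the method that supplied the geometries: the barrier in electronic energy above the separated molecules at B3LYP-D3(BJ)/def2-SVP in the gas phase for the tert-butyl member, 17.6 kcal/mol, is higher than that for the 4-chlorophenyl member, 16.1 kcal/mol.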